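Groups at the reacting atoms first, read straight off the drawing: `C[C:5]1=[C:1](C)[C@H:2](Cl)[C:3]1=O>>C[C:5](/[C:1](C)=[CH:2]\Cl)=[C:3]=O`. As drawn, from left to right, this step is an electrocyclic ring opening of a cyclobutenone to a vinylketene.

The left-hand molecule is a four-membered carbocycle with C1, C2, C3 and C5 as its ring atoms. Its one ring double bond is C5-C1, and each end of that double bond carries a methyl group. C2 bears a chlorine and a hydrogen, and the drawing gives it a defined configuration: it is the one stereocentre in the molecule. C3 is the carbonyl carbon, with a doubly bonded oxygen and no substituent beyond that. In the ring, C3 is joined to C2 and to C5. The carbonyl carbon therefore has the chlorine-bearing carbon on one side and a methyl-bearing alkene carbon on the other.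

Four carbon-carbon bonds change, all of them inside that ring. C3-C2 breaks. It is the one bond lost outright, and no bond forms between atoms that were unbonded on the left. C3-C5 rises to a double bond. C1-C2 rises to a double bond. C5-C1 drops to a single bond. The carbon-oxygen bond is absent from the list of changes.

The product is an open chain. C3 now bears two double bonds, one to oxygen and one to C5, and that is the ketene unit, with the methyl group on C5. C2 is now an alkene carbon and no longer a stereocentre. As drawn, its chlorine stands cis to C5 across the new double bond, and C1 holds its methyl group.

Counted from the reactant at its lowest located minimum; in this class one molecule passes through the saddle point; all at B3LYP-D3(BJ)/def2-SVP in the gas phase, the geometries and harmonic frequencies too. Vibrations keep half a quantum each even at absolute zero: the zero-point energy; its change on the way to the saddle point goes into the barrier. 35.5 kcal/mol in electronic energy, 33.8 kcal/mol with zero-point energy: a correction of -1.7 kcal/mol. Four in five of 606 counted reactions of the class show a correction from -1.9 kcal/mol to -1.5 kcal/mol, median -1.7 kcal/mol. Among these reactions a correction of -1.7 kcal/mol brought the electronic barrier to the one with zero-point energy, within a margin of 0.2 kcal/mol, in at least four cases in five. Here: 33.8 kcal/mol with the median correction, 33.8 kcal/mol by the calculation: 0.0 kcal/mol apart, inside the margin.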